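`CC(=O)O/[CH:3]=[CH:5]\[CH:9]=[CH2:7].O=C[CH:8]=[CH2:6]`

What happens in this step when the two molecules join, and how far is its reaction energy corrected?

The ring of atoms in which the bonds change has six members, C3, C5, C9, C7, C8 and C6, and all of them stand in the reaction as drawn: `CC(=O)O/[CH:3]=[CH:5]\[CH:9]=[CH2:7].O=C[CH:8]=[CH2:6]>>CC(=O)O[C@H:3]1[CH:5]=[CH:9][CH2:7][C@H:8](C=O)[CH2:6]1`. The step drawn here, read from left to right, is a Diels-Alder reaction. On the left stands a chain of four carbons, C3, C5, C9 and C7, with double bonds at C3-C5 and C7-C9. Its end carbon C3 carries an acetoxy group, drawn cis to C9 across C3-C5, and its other end, C7, is a methylene carbon. The other molecule is propenal, with a double bond at C8-C6, a formyl group on C8 and a methylene end at C6. On the right stands one molecule, a cyclohexene with the acetoxy group on C3 and the formyl group on C8. Two bonds form: C7-C8 joins the methylene end of the chain to the formyl-bearing carbon, and C3-C6 joins the acetoxy-bearing carbon to the methylene end of propenal. C3-C5 drops to a single bond, as do C7-C9 and C8-C6, and C9-C5 rises to a double bond. In the product C3 and C8 are stereocentres, each with its configuration drawn. The transition state is endo, with formyl as the reference group, and s-cis.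

Throughout this class two molecules become one; a single level serves throughout, B3LYP-D3(BJ)/def2-SVP in the gas phase, for geometries and harmonic frequencies too; a reaction energy here is the product side's energy less the reactant side's, taken between the separate, relaxed molecules of the two sides. This step has an electronic reaction energy of -43.6 kcal/mol; with zero-point energy it stands at -38.4 kcal/mol: a correction of +5.2 kcal/mol. Every vibration keeps some energy even at absolute zero, its zero-point energy; one molecule made from two has more vibrations than the two had together. For the 22,029 computed steps of whatever class in which two molecules become one, the largest with 28 non-hydrogen atoms, the corrections centre on a median of +4.5 kcal/mol, with four in five between +3.4 kcal/mol and +5.6 kcal/mol; without a class to go by, the estimate is the electronic reaction energy plus 4.5 kcal/mol, give or take 1.1 kcal/mol. That count is mostly of cycloadditions, though, and a whole class of any kind can lie outside its margin. In this class by itself 4,083 steps are counted: a median correction of +5.1 kcal/mol, with four in five from +3.6 kcal/mol to +5.6 kcal/mol; the step told here stands inside that range. With the class known, add 5.1 kcal/mol to a further step's electronic reaction energy to get the one with zero-point energy, with a margin of 1.5 kcal/mol, that range's farthest reach from its median; it is the correction's spread that the margin measures: how accurate the reaction energy is at this level is another matter. Worked on this step, the rule by the count of molecules gives -39.1 kcal/mol; computed: -38.4 kcal/mol; 0.7 kcal/mol apart, inside the count's margin of 1.1 kcal/mol. By the class's median, -43.6 kcal/mol plus 5.1 kcal/mol, the estimate for this step is -38.5 kcal/mol: a gap of 0.1 kcal/mol to the computed -38.4 kcal/mol, inside the class's margin of 1.5 kcal/mol; the nearer estimate is the class's.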